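Which groups flank the reacting atoms in `c1(c(cccc1)OCC(=O)N(C[CH:6]=[CH2:7])c1[c:1]cc(O)cc1CO)C(C)(C)C>>C(O)c1cc(c[c:1]2c1N(C(COc1c(C(C)(C)C)cccc1)=O)C[C@@H:6]2[CH2:7])O`? C1 is an aryl ring carbon that carries the unpaired electron. One of its ring neighbours bears the amide nitrogen, and that nitrogen carries the allyl group. C6 is the internal alkene carbon, joined to the methylene group on nitrogen, and C7 is the terminal alkene carbon. The other ring neighbour of the nitrogen-bearing carbon holds a hydroxymethyl group, and a hydroxyl group sits further round the ring.

The drawing shows a five-membered ring closure by an aryl radical onto an allyl group.

Which bonds change? C6-C1 forms and C7-C6 turns into a single bond. The product carries the unpaired electron on C7.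

What should this closure cost? The forecaster reasoned that the aryl radical would add to the alkene with very little intrinsic resistance. The forecaster judged that the tether through nitrogen would demand some energy. The forecaster argued that replacing the alkene pi bond with a carbon-carbon bond should make the step strongly exothermic. The forecaster concluded that the transition state should come early with a low barrier, and that the forming bond should remain long.

How long are the two bonds in question? For the alkene bond the computation yields a C7-C6 length of 1.32 Å at the start of the path, next to a C7-C6 distance of 1.35 Å in the transition structure. The new ring bond shows C6-C1 measuring 2.29 Å at the saddle. The guess of 2.29 Å for C6-C1 proved right to the printed digit. The closed ring has a C6-C1 distance of 1.52 Å at the product end, beside C7-C6 at 1.48 Å at the product end of the path.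

How large is the barrier? Barriers count from the starting minimum, as gas-phase electronic energy. The neural network potential OrbMol v2 produced both energies and geometries. The calculation gives a 2.4 kcal/mol barrier. The blind forecast of 6.5 kcal/mol for the barrier came out 4.1 kcal/mol too high. The path was followed from a single initial conformer.

And the energy of the whole step? The closure carries a -35.3 kcal/mol reaction energy, from one end of the path to the other. The potential aims to copy ωB97M-V in def2-TZVPD.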